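`[CuH:5]<-1(<-[CH:3]([C@@H](c2ccc(OC)cc2)C2=CC(=O)C(=CC2=O)OC)=[CH2:4]1)<-[C:1]1N(C=CN1c1c(cccc1C)C)c1c(cccc1C)C`

Begin with what stays the same on both sides of the step. The five-membered ring at C1 keeps its dimethylphenyl groups, and the carbon next to C3 keeps its methoxyphenyl group and its six-membered quinone ring, with both carbonyl groups and the methoxy group in place. You can set all of that aside for now, and you can look at the whole step here: `[CuH:5]<-1(<-[CH:3]([C@@H](c2ccc(OC)cc2)C2=CC(=O)C(=CC2=O)OC)=[CH2:4]1)<-[C:1]1N(C=CN1c1c(cccc1C)C)c1c(cccc1C)C>>[Cu:5](<-[C:1]1N(c2c(cccc2C)C)C=CN1c1c(C)cccc1C)[C@H:3]([C@@H](c1ccc(OC)cc1)C1C(C=C(C(=O)C=1)OC)=O)[CH3:4]`.

What sits on the metal? At the start Cu5 carries a dixylyl imidazolylidene carbene. Beside it you find H5 on Cu5, along with the alkene C3-C4, held side-on. C4 is the end carbon of that alkene and carries hydrogens alone, while C3 carries the substituted carbon.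

Which atoms move? As the drawing has it, C4-H5 forms while Cu5-H5 and Cu5-C4 break. On the right of the drawing, C4 has become a methyl group, and Cu5 is left with C1 and C3. What happens here is the shift of a hydride from copper to the end carbon of a bound alkene.

Now for what the drawing leaves open. Which way does the addition run? This drawing puts H5 on C4 and Cu5 on C3; the direction of addition was set by the drawing and not found by the calculation, and the direction with Cu5 on C4 is not told here. Can the hydride reach the quinone ring first? Whether the hydride would take another group of the molecule first was not examined. What about the spin state? All three points were computed with paired spins, as a singlet.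

The geometries and energies rest on OrbMol v2, a neural network potential; OrbMol v2 approximates ωB97M-V/def2-TZVPD; a small network taught at that level on like steps corrected energies and geometries alike.

Now follow the shape, starting with the moving atom. Cu5-H5 is 1.57 Å before the step and 1.61 Å at the transition state. What about the carbon that receives it? C4-H5 measures 1.57 Å at the transition state. And the tie between that carbon and the metal? Cu5-C4 is 2.03 Å both before the step and at the transition state. Look along the alkene next: C3-C4 moves from 1.38 Å before the step to 1.45 Å at the saddle. Cu5-C1 is 1.92 Å in the transition state. What can you say of the shape after the step? Bond lengths at the end are left out, as too few were checked.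

Numbers mean gas-phase electronic energy, measured from the starting form. To reach the saddle point, you climb a 12.5 kcal/mol barrier. The barrier rests on one starting conformer. Where does the step finish? Counted from the start, the final form is 20.6 kcal/mol lower. Seen from there, the saddle point stands behind a return barrier of 33.1 kcal/mol. What must you keep in mind when you read these energies? Zero-point energy is missing from the electronic energies, and a hydrogen moves in this step.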